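`O=Cc1cn[c:4]([N:8]=[N+:2]=[N-:7])[n:1]c1>>O=Cc1cn[c:4]2[n:8][n:2][n:7][n:1]2c1`

`c1ccc(-c2cn[c:4]([N:8]=[N+:2]=[N-:7])[n:1]c2)cc1>>c1ccc(-c2cn[c:4]3[n:8][n:2][n:7][n:1]3c2)cc1`

One class holds both reactions shown: taken from left to right as drawn, either one is an azide-tetrazole ring closure.

Both reactions start from the same core, and that is what I look at on the drawing: a pyrimidine ring with an azide chain on C4. C4 sits between two ring nitrogens, one of them labelled N1. The chain runs N8, N2, N7, with N8 attached to C4, a formal plus charge on N2 and a formal minus charge on N7. That single molecule is the whole left-hand side of each reaction, and the right-hand side is again a single molecule with the same atoms. On the right, the open chain has gone. In its place stands a five-membered ring of one carbon and four nitrogens, fused to the six-membered ring, and neither formal charge remains. C4 and N1 belong to both rings. The new bond is N1-N7, in both members, and no link between two atoms is lost. C4-N8 gains double-bond character, and the double bonds N2-N8 and N2-N7 become aromatic ring bonds. The one group that changes stands on the ring carbon across from C4: the formyl member has a formyl group there, the phenyl member a phenyl ring. One unlabelled ring carbon lies between that position and N1. The group therefore sits on none of the atoms whose bonds change and next to none of them, and it keeps this place on both sides of the arrow.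

What is compared throughout is the electronic reaction energy in the gas phase; either member's reaction energy is a difference between the reactant and the product, each at its lowest located minimum: right-hand side less left-hand side; lower means more negative or less positive, and a lower member is named only where the two differ by more than 1.0 kcal/mol; structures are not part of the comparison: reactants and products are those optimised at B3LYP-D3(BJ)/def2-SVP for both levels.

At B3LYP-D3(BJ)/def2-SVP the formyl member shows a reaction energy of 7.6 kcal/mol, the phenyl member one of 6.1 kcal/mol: the phenyl member is lower in reaction energy by 1.5 kcal/mol.

The formyl member's reaction energy at B3LYP-D3(BJ)/def2-TZVP amounts to 7.7 kcal/mol, the phenyl member's to 6.0 kcal/mol, so that the phenyl member lies 1.7 kcal/mol lower.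

The difference, the phenyl member's reaction energy less the formyl member's, is what a formal exchange would cost or give: the phenyl member's reaction forwards together with the formyl member's backwards.

Between B3LYP-D3(BJ)/def2-SVP and B3LYP-D3(BJ)/def2-TZVP the shifts in reaction energy are +0.1 kcal/mol for the formyl member, -0.1 kcal/mol for the phenyl member; the difference between the two changes by 0.2 kcal/mol, from -1.5 kcal/mol to -1.7 kcal/mol.

The count for this class covers 447 pairs built from 391 reactions: this change of level shifts a reaction energy by 0.1 kcal/mol and the difference within a pair by 0.1 kcal/mol, median sizes; in eight pairs out of ten the difference changes by at most 0.3 kcal/mol; of 162 pairs with a lower member at B3LYP-D3(BJ)/def2-SVP, that member is still the lower at B3LYP-D3(BJ)/def2-TZVP in 153, the other one in none, and the call is too close in 9; this pair was itself counted for the class.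

If a further pair from the class is to be judged, no correction is applied: the difference at B3LYP-D3(BJ)/def2-SVP is taken over at B3LYP-D3(BJ)/def2-TZVP, and eight times out of ten that misses by 0.3 kcal/mol or less; of the 162 ranked pairs the ranking survives in 153; in this class one reaction energy alone shifts no more than a difference changes: 0.1 kcal/mol against 0.1 kcal/mol in the median; whether either level is right in itself, these counts do not say.

This pair's own difference changes by 0.2 kcal/mol between the two settings, within the rule's 0.3 kcal/mol; the ranking is the same both times: the phenyl member lies lower at B3LYP-D3(BJ)/def2-SVP and at B3LYP-D3(BJ)/def2-TZVP.

How often such an estimate holds was counted on some computed cases of the class; for further cases it may hold less often.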